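What does this step do to its atoms, and what can be said about its barrier?

Look at what sits on the reacting atoms in `CC[C:1]#[N+:7][N-:8]C.CC[C:4](C)=[CH2:3]>>CC[C:1]1=[N:7][N:8](C)[CH2:3][C@:4]1(C)CC`: an ethyl group on C1, a methyl group on N8, a methyl group and an ethyl group on C4, and two hydrogens on C3, the methylene end of the alkene.

The step drawn here, read from left to right, is a 1,3-dipolar cycloaddition of a nitrile imine to an alkene.

In the nitrile imine `CC[C:1]#[N+:7][N-:8]C`, C1 is drawn with a triple bond to N7; N7 carries the positive formal charge and N8 the negative one. The alkene `[CH2:3]=[C:4](C)CC` has its double bond between C3 and C4. Two bonds form: C1-C4 joins the carbon end of the nitrile imine to the alkene, and N8-C3 joins its nitrogen end to the methylene end. C4-C3 drops to a single bond. The product `CC[C:1]1=[N:7][N:8](C)[CH2:3][C@:4]1(C)CC` has C1-N7 drawn as a double bond and carries no formal charge. Its five-membered ring is made up of C1, N7, N8, C3 and C4. C4 bears four different groups there, and the product is drawn as one enantiomer.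

No structure was relaxed in a solvent model: each such model acts on the gas-phase geometries as they are; all barriers rest on electronic energies from B3LYP-D3(BJ)/def2-SVP; every barrier is taken from the separated molecules.

The barrier of this step is 5.3 kcal/mol in the gas phase, 6.4 kcal/mol in a conductor-like polarizable continuum model of toluene, a shift of +1.1 kcal/mol with the change of medium.

Looking at all 217 counted steps of this class, eight of ten shifts lie from +0.8 kcal/mol to +1.7 kcal/mol, around a median of +1.2 kcal/mol; this step, itself counted, lies within that span.

When a further step of the class is taken up, its barrier in the gas phase plus 1.2 kcal/mol stands for the one in the conductor-like model of toluene, plus or minus 0.5 kcal/mol, the span's greatest distance from the median; the margin takes up the spread of the shift: how near a continuum model comes to a real solvent is another matter.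

On the present step 5.3 kcal/mol plus 1.2 kcal/mol comes out at 6.5 kcal/mol; in the conductor-like model of toluene the calculation finds 6.4 kcal/mol, and that leaves 0.1 kcal/mol, inside the margin; with nothing added the gap would be 1.1 kcal/mol.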